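Let us start from what stands on the board: `F[C:2]([CH:6]=[CH2:7])=[CH2:3].N#Cc1cccc([CH:8]=[O:5])c1>>N#Cc1cccc([C@H:8]2[CH2:7][CH:6]=[C:2](F)[CH2:3][O:5]2)c1`. The forecaster thought that the aldehyde carbon C8 would be the electrophilic site and that the cyano group on the ring would sharpen it. The step drawn here, read from left to right, is a hetero-Diels-Alder reaction of a diene with a heterodienophile. Partner A is `[CH2:7]=[CH:6][C:2](=[CH2:3])F`, which bears C2, C3, C6 and C7, and partner B is `N#Cc1cccc([CH:8]=[O:5])c1`, which bears O5 and C8.

Let us read the drawing slowly before anything else comes in. Two bonds form, C7-C8 and C3-O5, and a ring of six atoms closes with O5 as its one oxygen. C6-C2 rises to a double bond. C7-C6 drops to a single bond, C2-C3 drops to a single bond and C8-O5 drops to a single bond. The fluorine stays on C2, and the ring with the cyano group stays on C8.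

Now we go back to the forecaster's line of thought. It reasoned that the fluorine on C2 would make C3 the more electron-rich end of the diene, and that pairing C3 with oxygen would be a poor electronic match. The forecaster reasoned that the bond to the electrophilic carbonyl carbon should lead. It expected C7-C8 to be the shorter forming bond and C3-O5 to lag. The forecaster guessed a figure for each of these two lengths. The forecaster judged that an aldehyde would be a poor dienophile and that bringing two molecules together would add an entropic cost. It expected the mismatch at C3 to add a little more. The forecaster inferred a figure for the free-energy barrier from these points. It expected the transition state to sit roughly midway along the path, with one forming bond advanced and the other still long.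

With that on the left of the board, we turn to the calculation. It locates the saddle point, with a single imaginary frequency of 557i cm-1. Take the carbon-carbon bond. Against C7-C8 at 1.54 Å at the product end of the path, the optimised structure has C7-C8 at 2.11 Å at the transition state. The forecast of 2.05 Å for C7-C8 proved 0.06 Å too short, which counts as a hit. Across the ring sit C3-O5 at 1.41 Å at the product end of the path and C3-O5 at 1.95 Å at the transition state. The forecast of 2.30 Å for C3-O5 proved 0.35 Å too long.

How far have these bonds come? We fix our terms before we answer: the charges are IAO charges and the bond orders are of Wiberg's kind, in the IAO basis, at B3LYP-D3(BJ)/def2-SVP. The two new contacts carry a bond order of 0.44 for C7-C8 at the transition state and a bond order of 0.42 for C3-O5. Along the four-carbon chain we read a bond order of 1.40 for C6-C2, a bond order of 1.42 for C7-C6 and a bond order of 1.37 for C2-C3. The carbonyl shows a bond order of 1.40 for C8-O5. C7-C8 stands at 45% of its change in bond order, and C3-O5 stands at 43% of its change in bond order. On average the two forming bonds stand at 44% of their change in bond order. Let us also write down a synchronicity of 0.98 at the transition state. In the imaginary mode, C7-C8 makes up 53% of the stretching of the two forming bonds in the imaginary mode, and C3-O5 makes up 47% of the stretching of the two forming bonds in the imaginary mode. C7-C8 and C3-O5 are about equally far along at the transition state, and along the path the bonds change in one stage. Now the place of the saddle point on the path. The blind forecast that the transition state would be central holds: this is a central transition state.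

Next we look at the electrons. Partner A has given up 0.23 e of charge at the transition state, and partner B has taken up 0.23 e of charge at the transition state. For the carbon that meets the oxygen we write down a charge of -0.35 e on C3 at the reactant end of the path and a charge of -0.16 e on C3 at the transition state. For the carbonyl carbon we have a charge of 0.26 e on C8 at the reactant end of the path and a charge of 0.13 e on C8 at the transition state. The frontier orbitals go on the board as well, starting with the HOMO of partner A at -6.6 eV at B3LYP-D3(BJ)/def2-SVP and the LUMO of partner B at -2.6 eV at B3LYP-D3(BJ)/def2-SVP. The gap from the HOMO of partner A to the LUMO of partner B at B3LYP-D3(BJ)/def2-SVP, 4.1 eV, is smaller than the gap from the HOMO of partner B to the LUMO of partner A at B3LYP-D3(BJ)/def2-SVP, 6.3 eV.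

That leaves the energies, so we agree on what they mean: unless something else is named, an energy here is a free energy (harmonic, 1 M) at ωB97M-V/def2-TZVP on geometries from B3LYP-D3(BJ)/def2-SVP in the gas phase and a barrier is counted from the separated molecules. The transition state computed for this step is the exo one; the endo one lies lower in energy. Between the two ends of the step the calculation places a reaction energy that comes to -7.8 kcal/mol in free energy (harmonic, 1 M) between the separate, relaxed molecules of the two sides at ωB97M-V/def2-TZVP//B3LYP-D3(BJ)/def2-SVP in the gas phase. What does it cost to bring the partners into position? The 28.8 kcal/mol of electronic energy to distort partner A, the 12.7 kcal/mol of electronic energy to distort partner B and the electronic interaction energy of -17.4 kcal/mol between them add up to the barrier of 24.1 kcal/mol in electronic energy above the separated molecules at B3LYP-D3(BJ)/def2-SVP in the gas phase. For the climb we came for, we write down a barrier that comes to 42.6 kcal/mol in free energy (harmonic, 1 M) above the separated molecules at ωB97M-V/def2-TZVP//B3LYP-D3(BJ)/def2-SVP in the gas phase. The blind forecast of 33.0 kcal/mol for the barrier in free energy (harmonic, 1 M) above the separated molecules at ωB97M-V/def2-TZVP//B3LYP-D3(BJ)/def2-SVP in the gas phase proved 9.6 kcal/mol too low.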